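In `Br[c:9]1o[cH:1][cH:7][cH:4]1.COC(=O)[C:8](Cl)=[CH2:5]>>COC(=O)[C@@:8]1(Cl)[C@H:1]2O[C@:9](Br)([CH:4]=[CH:7]2)[CH2:5]1` the bonds to make are C9-C5 and C1-C8, and no bond has to be cut outright. The step drawn here, read from left to right, is a Diels-Alder reaction. Two molecules stand on the left. One is a furan, a five-membered ring with one oxygen, and it carries a bromine on C9. C1, the other carbon bonded to that oxygen, bears a hydrogen. The partner is a methyl ester of an acrylic acid with a chlorine on its alkene: C8 bears the chlorine and the ester group, and C5 is the methylene end of the C5-C8 double bond. One molecule stands on the right, a bicyclic ether. Its six-membered carbon ring runs through C9, C5, C8, C1, C7 and C4, and the furan oxygen forms a bridge across that ring, with C1 and C9 as the two bridgeheads. C5-C8 drops to a single bond. On the furan side, C9-C4 and C7-C1 each drop to a single bond, and C4-C7 rises to a double bond. In the product, the methylene carbon C5 lies between the bromine-bearing C9 and the chlorine-bearing C8. The product is drawn as one stereoisomer, with defined configuration at C1, C8 and C9. Geometries, harmonic frequencies and energies are all computed at B3LYP-D3(BJ)/def2-SVP in the gas phase; both reaction energies are differences between the separate, relaxed molecules of the two sides, product side less reactant side; in this class two molecules become one. The correction of this step is +3.2 kcal/mol: its reaction energy is -13.2 kcal/mol in electronic energy and -10.0 kcal/mol with zero-point energy. The correction is a change in zero-point energy, the energy that every vibration keeps even at absolute zero: one molecule made from two has more vibrations than the two had together. For the 22,029 computed steps of whatever class in which two molecules become one, the largest with 28 non-hydrogen atoms, the middle one of the corrections is +4.5 kcal/mol; four in five stay between +3.4 kcal/mol and +5.6 kcal/mol; without a class to go by, the estimate is the electronic reaction energy plus 4.5 kcal/mol, give or take 1.1 kcal/mol. That count is mostly of cycloadditions, though, and a whole class of any kind can lie outside its margin. Among 4,083 counted steps of this class the median correction is +5.1 kcal/mol; +3.6 kcal/mol to +5.6 kcal/mol holds four in five; this step's own correction lies under that range. The reaction energy with zero-point energy of a further step of this class is estimated by its electronic reaction energy plus 5.1 kcal/mol, the margin being 1.5 kcal/mol (how far that range reaches from its median); the margins told here describe the correction's spread, not the reaction energy's accuracy. For this step the count of molecules alone leads to -8.7 kcal/mol, the calculation to -10.0 kcal/mol: a gap of 1.3 kcal/mol, outside the count's margin of 1.1 kcal/mol. By the class's median, -13.2 kcal/mol plus 5.1 kcal/mol, the estimate for this step is -8.1 kcal/mol: a gap of 1.9 kcal/mol to the computed -10.0 kcal/mol, outside the class's margin of 1.5 kcal/mol; on this step the rule by the count of molecules is the closer of the two.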